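How high is the barrier for a neutral copper centre to break into an aryl bromide? The partners are a quinoxaline dioxide, which carries an ethyl ester and a phenyl group on its nitrogen-bearing ring and bromine on its benzene ring, and a copper complex: `CCOC(=O)c1c(-c2ccccc2)[n+]([O-])c2cc[c:4]([Br:3])cc2[n+]1[O-].[Cu:2]<-1([N:1]2CCCC2=O)<-[n]2ccccc2-c2cccc[n]12>>[Cu:2]<-1(<-[n]2c(cccc2)-c2[n]1cccc2)([N:1]1CCCC1=O)([c:4]1cc2c([n+]([O-])c(c([n+]2[O-])C(OCC)=O)-c2ccccc2)cc1)[Br:3]`. The neural network potential OrbMol v2 produced both geometries and energies. As the drawing has it, Cu2-C4 and Cu2-Br3 form, and C4-Br3 breaks. What happens here is the cleavage of an aryl-halogen bond at a neutral copper complex, an oxidative addition. The ligands of Cu2 at the start include bipyridine and a deprotonated pyrrolidinone. The bipyridine holds Cu2 through both of its ring nitrogens, and the lactam ring holds it through N1. Arrows in the drawing mark ligands that give both electrons of the bond. On the other partner, each ring nitrogen carries an oxygen, and Br3 sits on C4 of the benzene ring. In the final form, the quinoxaline dioxide keeps its ester, its phenyl group and both of those oxygens.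

Several matters remain open in the drawing. Do the partners begin as separate molecules or as a single assembly? The two molecules form one complex at the start. Does the aryl bromide already sit on the metal in that assembly? The aryl halide is not yet bound to Cu2 at the start, and its approach is part of the climb. Which spin state applies? The complex was taken as a singlet throughout.

How far has the carbon-bromine cleavage gone at the saddle point? C4-Br3 runs from 1.89 Å through 2.25 Å in the transition structure to 2.92 Å. Does Cu2 already hold both C4 and Br3 there? Cu2-C4 passes from 1.97 Å at the saddle point to 1.89 Å at the end, and Cu2-Br3 is 2.37 Å in the transition structure and 2.30 Å at the end. What happens to the lactam nitrogen on the metal? Cu2-N1 is 1.95 Å at the transition state and 1.88 Å at the end. What shape do the angles at the metal give? The angle C4-Cu2-Br3 is 62° at the saddle point and 88° at the end, and at the saddle point the angle N1-Cu2-C4 is 93°, at the end 83°.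

OrbMol v2 aims to copy ωB97M-V/def2-TZVPD, and a small network trained at this level on like steps corrected its electronic energies. With the shape in hand, the energies can now be read. Values are gas-phase electronic energy, measured from the first minimum, except where stated. The climb reaches a saddle point 30.9 kcal/mol above the start in electronic energy. The start is one located arrangement of the partners, in one conformer, which need not be the lowest. Counted from the start, the final form is 23.8 kcal/mol higher in electronic energy. Thermal terms stem from the potential without the correction. The answer to the opening question is 29.7 kcal/mol as the free energy of activation at 298 K and one atmosphere (Grimme's treatment of low modes). In free energy at 298 K, end minus start is 21.9 kcal/mol. One nitrogen of the chelating ligand is held only loosely by copper once this step has ended.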